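Which bonds must be made and broken in the step `C[Se@@:8]([CH2:6][C:5](c1ccccc1F)=[CH2:7])=[O:1]>>C[Se:8][O:1][CH2:7][C:5](c1ccccc1F)=[CH2:6]`, and what margin belongs on the barrier of a further reaction of its class?

C7-O1 has to be made and C6-Se8 has to be broken. The step drawn here, read from left to right, is a [2,3]-sigmatropic rearrangement of an allylic sulfoxide or selenoxide (the Mislow-Evans type).

The reactant, `[CH2:7]=[C:5]([CH2:6][Se@:8](C)=[O:1])c1ccccc1F`, is built around Se8, which carries three groups: a methyl group, the oxygen O1, drawn with a double bond, and the methylene carbon C6. Se8 is drawn as a stereocentre. C6 is joined by a single bond to C5. C5 bears no hydrogen: its neighbours are C6, an aryl ring and the terminal methylene carbon C7, to which it is double-bonded. The aryl ring is a benzene ring with one fluorine, on the ring carbon next to the one bonded to C5. This ring and the methyl group on Se8 stand outside the reacting atoms.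

O1 and C7 share a bond nowhere in the reactant; they are the two ends of the chain O1, Se8, C6, C5, C7. C7-O1 forms between these two ends, and C6-Se8 breaks inside the chain. Three further bonds change order in the same step: C5-C6 rises to a double bond, C7-C5 drops to a single bond, and Se8-O1 drops to a single bond. C5 keeps all three of its neighbours. At the saddle point the five reacting atoms form a ring.

The product, `[CH2:6]=[C:5]([CH2:7][O:1][Se:8]C)c1ccccc1F`, has a new bond from O1 to the methylene carbon C7 and a new terminal double bond from C5 to C6, while Se8 now bears just the methyl group and O1, each by a single bond, and carries no stereo mark.

B3LYP-D3(BJ)/def2-SVP, gas phase, for energies, geometries and harmonic frequencies alike; in this class one molecule passes through the saddle point, and both barriers count from the reactant at its lowest located minimum. Vibrations keep half a quantum each even at absolute zero: the zero-point energy; its change on the way to the saddle point goes into the barrier. The barrier goes from 11.2 kcal/mol in electronic energy to 10.6 kcal/mol with zero-point energy: by -0.6 kcal/mol. Over 114 counted reactions of the class: a median of -0.7 kcal/mol, -1.0 kcal/mol to -0.5 kcal/mol for four in five. A margin of 0.3 kcal/mol around the electronic barrier less 0.7 kcal/mol took in at least four in five of these reactions: keep it for a further reaction. For this reaction the median correction gives 10.5 kcal/mol, the computed barrier 10.6 kcal/mol: a gap of 0.1 kcal/mol, inside the margin.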